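Student: Which bonds change in this step, and between which atoms?

Tutor: Let us take it patiently, starting with the groups on the reacting atoms in `C[C:3](=[O:4])[N-:9][N+:8]#[C:2]c1ncco1>>C[c:3]1[o:4][c:2](-c2ncco2)[n:8][n:9]1`: C3 carries a methyl group and the carbonyl oxygen O4, and C2 carries an oxazole ring, joined through the ring carbon between its nitrogen and its oxygen. As drawn, from left to right, this step is a ring closure of an N-acyl nitrile imine to a 1,3,4-oxadiazole. The open chain of the reactant runs from O4 through C3, N9 and N8 to C2. N9 bears the negative formal charge, its neighbour N8 bears the positive one, and N8 is joined to C2 by a triple bond. O4 and C2 are the two ends of this chain, and C2-O4 forms as the one new bond of the step. C2 has two neighbours in the reactant, and O4 becomes its third. C3-O4 drops to a single bond. N9-C3 rises to a double bond. C2-N8 drops to a double bond. The product, `C[c:3]1[n:9][n:8][c:2](-c2ncco2)[o:4]1`, carries no formal charges, and its new ring has five atoms: O4, C2, N8, N9 and C3. Every barrier here is an electronic energy at B3LYP-D3(BJ)/def2-SVP; every structure stays as optimised in the gas phase; a solvent model changes the energy alone; the zero of every barrier is the reactant at its lowest located minimum. For this step the calculation gives a barrier of 7.1 kcal/mol in the gas phase and of 7.0 kcal/mol in a conductor-like polarizable continuum model of acetonitrile, a shift of -0.1 kcal/mol with the change of medium. With 134 steps of this class counted, the shift of the barrier has +1.5 kcal/mol as its median and +0.6 kcal/mol to +1.9 kcal/mol as the span of eight in ten; this step is one of the counted; it lies below that span. If a further step of this class is in question, to get the barrier in the conductor-like model of acetonitrile, add 1.5 kcal/mol to the one in the gas phase, the margin being 0.9 kcal/mol, the span's greatest distance from the median; the margin is as wide as the shift scatters in the class and says nothing of a model's accuracy; the margin of this class is larger than half of its median shift (0.9 kcal/mol against 1.5 kcal/mol): in eight of ten counted steps the barrier shifts the same way, by +0.6 kcal/mol at one end and +1.9 kcal/mol at the other. On the present step 7.1 kcal/mol plus 1.5 kcal/mol comes out at 8.6 kcal/mol; computed in the conductor-like model of acetonitrile, the barrier is 7.0 kcal/mol, and that leaves 1.6 kcal/mol, outside the margin; without the 1.5 kcal/mol of the rule the gap is 0.1 kcal/mol, the smaller of the two: here the 1.5 kcal/mol takes the estimate further off.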